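`N#C[S@:3](=O)[O:2][CH2:9][C:1]#[CH:6]>>N#C[S@@:3](=O)([CH:6]=[C:1]=[CH2:9])=[O:2]`

`O=[S@:3](c1ccc(Cl)cc1)[O:2][CH2:9][C:1]#[CH:6]>>O=[S@@:3](c1ccc(Cl)cc1)([CH:6]=[C:1]=[CH2:9])=[O:2]`

The two reactions drawn here belong to one class: read from left to right, each is a [2,3] rearrangement of a propargyl sulfinate to an allenyl sulfone.

The propargyl part stays the same in the cyano member and the 4-chlorophenyl member. A methylene carbon, C9, carries the ester oxygen O2 on one side and the alkyne on the other, with C1 as the inner alkyne carbon and C6 as the terminal one, which keeps its hydrogen. O2 links this chain to the sulfur S3, which also carries a second, doubly bonded oxygen. In both reactions, C6-S3 forms and C9-O2 breaks. O2 stays on S3, and O2-S3 rises to a double bond. C1-C9 also rises to a double bond, while the triple bond C6-C1 becomes a double bond.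

The one change between the members is the group on S3. In the cyano member, this is a cyano group bonded to S3 through its carbon. In the 4-chlorophenyl member, it is a benzene ring bonded to S3 through one ring carbon, with chlorine on the opposite ring carbon. Either way, the group sits directly on S3, an atom that gains a new bond. The products are allenyl sulfones, with the allene chain C6, C1, C9 ending in a terminal methylene.

All barriers here are electronic energies from one level, B3LYP-D3(BJ)/def2-SVP; both members' barriers are counted from the reactant at its lowest located minimum; at 1.0 kcal/mol or less a gap counts as too close to call; no structure is optimised anew in the solvent model: the geometries are the gas-phase ones.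

For the cyano member the barrier in the gas phase is 38.9 kcal/mol, for the 4-chlorophenyl member it is 32.5 kcal/mol: the 4-chlorophenyl member has the lower barrier, by 6.4 kcal/mol.

In a conductor-like polarizable continuum model of toluene the barrier is 37.8 kcal/mol for the cyano member and 31.6 kcal/mol for the 4-chlorophenyl member; the gap is 6.2 kcal/mol, and the lower barrier is the 4-chlorophenyl member's.

From the gas phase to the conductor-like model of toluene the cyano member's barrier moves by -1.1 kcal/mol and the 4-chlorophenyl member's by -0.9 kcal/mol: the gap (the 4-chlorophenyl member's barrier less the cyano member's) goes from -6.4 kcal/mol to -6.2 kcal/mol and so moves by 0.2 kcal/mol.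

Over 39 counted pairs, made of 33 reactions of this class, a gap moves by 0.3 kcal/mol in the median where a barrier moves by 1.3 kcal/mol (sizes alone), and by 0.5 kcal/mol or less in eight pairs of ten; counted over the 13 pairs whose gap is called in the gas phase: the same order in the conductor-like model of toluene in 11, the other order in none, too close to call in 2; this pair is one of those counted.

When a further pair of the class is taken up, the gap in the gas phase stands for the gap in the conductor-like model of toluene, give or take 0.5 kcal/mol in eight cases of ten; a barrier by itself moves by 1.3 kcal/mol in the median, at least twice as far as a gap (0.3 kcal/mol); the 0.5 kcal/mol comes from the spread of the gaps' moves and says nothing of the error of the continuum model.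

The gap of this pair moves by 0.2 kcal/mol, which lies within the 0.5 kcal/mol that covers eight cases of ten; the 4-chlorophenyl member has the lower barrier in the gas phase and in the conductor-like model of toluene alike: the order holds.

How often such an estimate holds was counted on some computed cases of the class; for further cases it may hold less often.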